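Which bonds have to be made and broken in `[CH:6]#[N+:2][CH2-:3].CO/[CH:1]=[CH:5]/C=O>>CO[C@H:1]1[CH:6]=[N:2][CH2:3][C@@H:5]1C=O`? The step drawn here, read from left to right, is a 1,3-dipolar cycloaddition of a nitrile ylide to an alkene. The ylide is a three-atom chain: C6 carries one hydrogen and is triply bonded to N2, which bears the formal positive charge, and C3 is a methylene end with the formal negative charge. In the alkene, C1 carries a methoxy group and one hydrogen, C5 carries a formyl group and one hydrogen, and the two groups stand trans across the double bond. Two bonds form, C6-C1 and C3-C5, and none is drawn as broken. C1-C5 drops to a single bond. The product is a five-membered ring of C1, C6, N2, C3 and C5, with a carbon-nitrogen double bond at C6; C1 now bears the methoxy group and C5 the formyl group, each as a stereocentre. Electronic energies in the gas phase, barriers from the separated molecules; both levels on geometries from B3LYP-D3(BJ)/def2-SVP. +1.6 kcal/mol: by so much this step's barrier moves from B3LYP-D3(BJ)/def2-SVP, 5.3 kcal/mol, to B3LYP-D3(BJ)/def2-TZVP, 6.9 kcal/mol. Among the 105 steps of its class computed alike the median move is +1.8 kcal/mol; between +1.4 kcal/mol and +2.2 kcal/mol lie eight of ten: this step lies inside that span. For a next step computed alike expect the barrier at B3LYP-D3(BJ)/def2-TZVP within 0.4 kcal/mol of its barrier at B3LYP-D3(BJ)/def2-SVP plus the class's median: eight of ten or more of the counted steps lay inside. Taken as it is, this step's barrier at B3LYP-D3(BJ)/def2-SVP misses the one at B3LYP-D3(BJ)/def2-TZVP by 1.6 kcal/mol; with the median added the sum reads 7.1 kcal/mol and misses by 0.2 kcal/mol: within the allowance. The 105 steps counted include this step.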